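Student: What happens in `C[N:6]([CH2:2][CH:4]=[CH2:5])[C:8](c1ccccn1)=[CH2:1]>>C/[N:6]=[C:8](\c1ccccn1)[CH2:1][CH2:5][CH:4]=[CH2:2]` when it goes through the boat, and how close could I get to the answer from the drawing alone?

Let me start with somebody who tried just that, a forecaster who saw only the structures. The forecaster thought at once of a shift around a ring of six reacting atoms. The forecaster reasoned that the nitrogen lone pair would make the methylene end of the enamine nucleophilic, which should help the bond-forming end. It reasoned that the imine next to the pyridine ring should be a strong driving force, so the step would be clearly exothermic. From that exothermicity and the donor character of the enamine the forecaster concluded that the transition state should lie early. An early saddle point would mean a long forming contact and a breaking bond that is only stretched, and the forecaster guessed the two lengths accordingly. The forecaster also argued that a boat should be looser than a chair, with both partial bonds expected to be somewhat longer. On the barrier, the forecaster judged that neutral shifts of this kind should not be fast. It reasoned that eclipsing in the boat would add a penalty on top, and the guessed barrier was built from these two parts.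

Now read the drawing yourself, slowly. The reactant is `C[N:6]([CH2:2][CH:4]=[CH2:5])[C:8](c1ccccn1)=[CH2:1]`. N6 carries a methyl group, the allyl chain that starts at C2, and C8. C8 bears the pyridyl ring and is doubly bonded to C1. The allyl chain runs from C2 through C4 to the terminal C5. In the product `C/[N:6]=[C:8](\c1ccccn1)[CH2:1][CH2:5][CH:4]=[CH2:2]` the allyl group sits on carbon. C1-C5 forms. N6-C2 breaks. C8-N6 rises to a double bond, and C2-C4 rises to a double bond as well. C1-C8 drops to a single bond, and C4-C5 drops to a single bond. The six atoms C1, C8, N6, C2, C4 and C5 make up the ring of reacting atoms, and the shape asked for is the boat.

With that in hand, turn to the geometry of the saddle point. For the new carbon-carbon contact the optimised structure has C1-C5 measuring 2.08 Å at the transition state, against C1-C5 measuring 1.53 Å at the product end of the path. The blind forecast of 2.30 Å for C1-C5 at the transition state was 0.22 Å too long. The carbon-nitrogen bond starts with N6-C2 measuring 1.45 Å at the reactant end of the path, and the saddle point shows N6-C2 measuring 1.91 Å at the transition state. For this bond, the forecast of 1.95 Å for N6-C2 was 0.04 Å too long, which counts as a hit.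

Lengths are one way of asking how far the bonds have come, and bond orders are another. A word on terms: by bond order is meant the Wiberg bond order in the IAO basis, by charge the IAO charge, at B3LYP-D3(BJ)/def2-SVP. The calculation finds a bond order of 0.49 for C1-C5 at the transition state and a bond order of 0.51 for N6-C2. Around the remainder of the ring stand a bond order of 1.46 for C8-N6, a bond order of 1.39 for C2-C4 and a bond order of 1.34 for C1-C8. The sixth bond has a bond order of 1.41 for C4-C5. Counted as progress, the two forming and breaking bonds have made 49% of their change in bond order on average. As to where the saddle point lies on the way, the blind forecast that the transition state would be early does not hold: the transition state is central.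

You may also ask whether the path pauses anywhere. In the calculation, the path runs in one stage.

What remains is the energy, and here a convention is needed: energies are given in enthalpy at ωB97M-V/def2-TZVP//B3LYP-D3(BJ)/def2-SVP in the gas phase, unless something else is named, and a barrier is counted from the reactant at its lowest located minimum. For the step as a whole the computed result is a reaction energy in enthalpy between the separate, relaxed molecules of the two sides at ωB97M-V/def2-TZVP//B3LYP-D3(BJ)/def2-SVP in the gas phase that comes to -6.7 kcal/mol. The medium can be checked as well: going from the gas phase to the SMD (solvation model based on density) continuum model of acetonitrile at B3LYP-D3(BJ)/def2-SVP, in electronic energy, moves the barrier, counted from the reactant at its lowest located minimum, by 0.3 kcal/mol, which counts as about the same. The geometry level by itself gives a barrier in enthalpy above the reactant at its lowest located minimum at B3LYP-D3(BJ)/def2-SVP in the gas phase that comes to 35.3 kcal/mol. The height you asked about is a barrier in enthalpy above the reactant at its lowest located minimum at ωB97M-V/def2-TZVP//B3LYP-D3(BJ)/def2-SVP in the gas phase that comes to 40.5 kcal/mol. Against that number, the blind forecast of 33.0 kcal/mol for the barrier in enthalpy above the reactant at its lowest located minimum at ωB97M-V/def2-TZVP//B3LYP-D3(BJ)/def2-SVP in the gas phase was 7.5 kcal/mol too low.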